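`CCC[C:1](c1c(C)[n+]([O-])c2ccccc2[n+]1[O-])=[O:3].[FeH2:5]<-1<-2(<-[C-]#[O+])<-[NH:4](CC[P]1(C)C)CC[P:8]2(C)C`

Next to the metal, first things first: the hydrides H5a and H5b both sit on Fe5, and the other ligands come with the drawing. Here is the whole step, with a ketone as the partner: `CCC[C:1](c1c(C)[n+]([O-])c2ccccc2[n+]1[O-])=[O:3].[FeH2:5]<-1<-2(<-[C-]#[O+])<-[NH:4](CC[P]1(C)C)CC[P:8]2(C)C>>CCC[C@H:1](c1c(C)[n+]([O-])c2ccccc2[n+]1[O-])[O-:3].[FeH+:5]<-1<-2(<-[P](CC[NH:4]2CC[P:8]1(C)C)(C)C)<-[C-]#[O+]`. The origin of the energies and geometries is a neural network potential named OrbMol v2. In the starting complex Fe5 bears carbon monoxide and an amine pincer with two dimethylphosphino arms. In that pincer, N4 carries H4, and ethane bridges lead from it to the phosphorus atoms, one of them P8. The ketone has C1 double bonded to O3, and C1 carries a propyl chain and a quinoxaline ring. Both ring nitrogens of that quinoxaline bear an oxide oxygen, and a methyl group sits on the ring carbon next door to the one that carries C1. What happens here is the shift of a hydride from a pincer complex of iron to a carbonyl group, as far as the ion pair. By the drawing, C1-H5b forms while Fe5-H5b breaks. In the end drawing, C1 is a stereocentre holding the former H5b and an oxide anion at O3, while Fe5 is a cation that still holds H5a.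

What does the drawing leave open? Do the partners already sit together at the outset? How far has H5b travelled at the top? Where does H4 end up relative to O3 at the finish? Does H5b lose all touch with Fe5? Which spin state applies, and what does the step cost in energy?

Taking these in order, the outset comes first. The two molecules lie together as one complex at the start. Bond lengths at the start and the end are left out, as too few were checked.

Now for the saddle point, starting with the atoms in transit. C1-H5b comes to 1.66 Å at the top, and Fe5-H5b is 1.64 Å at the top. On the pincer side, O3···H4 reads 2.08 Å at the top, and at the top N4-H4 reads 1.02 Å. Then the ketone bond and the hydride that stays: at the top O3-C1 comes to 1.24 Å, and Fe5-H5a is 1.55 Å at the top. The remaining contacts on iron complete the picture: Fe5-P8 is 2.19 Å at the top, and at the top Fe5-N4 comes to 2.06 Å.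

On to the finish. At the end H4 is still on N4 and holds O3, and the two ions lie together as a pair. At the end H5b still bridges to Fe5, though the drawing shows no bond.

Spin and energies close the notes. All three points were computed with paired spins, as a singlet. OrbMol v2 was fitted to ωB97M-V/def2-TZVPD, and a small network trained at this level on similar steps corrected the electronic energies. Electronic energies include no zero-point energy, while a hydrogen moves in this step. Energies are gas-phase electronic energy, measured from the starting minimum. Getting over takes a climb of 11.0 kcal/mol to the saddle point. Just one starting conformer and arrangement of the partners was followed. The second minimum sits 1.8 kcal/mol above the first. From the ion pair, the return faces an activation barrier of 9.2 kcal/mol for the way back.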